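Question: what does this step build from its two molecules, and how does it stand within its class?

On the left, `Br[C:8]([CH:9]=[CH2:3])=[CH2:2]` is a diene with a bromine atom on the inner carbon C8 and one hydrogen on the inner carbon C9, its ends being the methylene carbons C2 and C3, and `C[N:1]=[O:6]` is a nitroso compound with a methyl group on N1, which is doubly bonded to O6. On the right, `C[N:1]1[CH2:3][CH:9]=[C:8](Br)[CH2:2][O:6]1` is a ring of six atoms in which N1 and O6 are adjacent.

The step drawn here, read from left to right, is a hetero-Diels-Alder reaction of a diene with a heterodienophile.

Two bonds form: C2-O6, at the methylene end attached to the bromine-bearing C8, and C3-N1, at the methylene end attached to C9. C3-C9, C8-C2 and N1-O6 each drop to a single bond. C9-C8 rises to a double bond, and on the product side that double bond carries the bromine atom at C8.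

By reaction energy is meant the difference between the separate, relaxed molecules of the two sides; both levels are run on one set of geometries, from B3LYP-D3(BJ)/def2-SVP; the energies are electronic, in the gas phase. From B3LYP-D3(BJ)/def2-SVP to B3LYP-D3(BJ)/def2-TZVP this step's reaction energy goes from -37.4 kcal/mol to -30.2 kcal/mol, a shift of +7.2 kcal/mol. In this class, with 648 steps counted, the median shift is +6.6 kcal/mol and eight of ten fall between +4.2 kcal/mol and +7.8 kcal/mol; this step is among those counted and lies inside that span. On a further step of the class, the class's rule gives its reaction energy at B3LYP-D3(BJ)/def2-TZVP as the one at B3LYP-D3(BJ)/def2-SVP plus 6.6 kcal/mol, usually to within 2.4 kcal/mol (how far the span above reaches from its median); that margin is on the change of level alone. Worked on this step, -37.4 kcal/mol plus 6.6 kcal/mol makes -30.8 kcal/mol; at B3LYP-D3(BJ)/def2-TZVP the calculation gives -30.2 kcal/mol, a gap of 0.6 kcal/mol, inside the margin.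

How often such an estimate holds was counted on some computed cases of the class; for further cases it may hold less often.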